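Which of the four ways of joining `ClC1=CCC=C1` to `C/N=C/c1ccccc1Cl` has the smallest barrier?

Start with what the drawings give. The diene `Cl[C:4]1=[CH:5]C[CH:7]=[CH:9]1` is a five-membered ring: C4 carries the chlorine and is double-bonded to C5, C9 is double-bonded to C7, and a methylene bridges C5 and C7. The partner `C/[N:2]=[CH:8]/c1ccccc1Cl` has a methyl group on N2, an ortho-chlorophenyl group on C8, and a double bond between C8 and N2. The outer carbons of the diene, C5 and C7, are the two that bond to the partner. The product is a bicycle with three bridges between C5 and C7: the methylene, the pair C4 and C9, and the pair C8 and N2. In it, C4-C9 rises to a double bond, C5-C4 drops to a single bond, C9-C7 drops to a single bond and C8-N2 drops to a single bond.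

The fork lies in which way round the partner meets the ring. On the exo meta path, `Cl[C:4]1=[CH:5]C[CH:7]=[CH:9]1.C/[N:2]=[CH:8]/c1ccccc1Cl>>C[N:2]1[C@@H:7]2C[C@@H:5]([C:4](Cl)=[CH:9]2)[C@@H:8]1c1ccccc1Cl`, C5-C8 forms and C7-N2 forms in the same step. On the exo para path, `Cl[C:4]1=[CH:5]C[CH:7]=[CH:9]1.C/[N:2]=[CH:8]/c1ccccc1Cl>>C[N:2]1[C@H:5]2C[C@H:7]([CH:9]=[C:4]2Cl)[C@H:8]1c1ccccc1Cl`, the pairing is swapped: C7-C8 forms and C5-N2 forms. The endo meta path makes the same two bonds as exo meta and ends at `CN1[C@@H]2C=C(Cl)[C@@H](C2)[C@@H]1c1ccccc1Cl`. The endo para path makes the same two bonds as exo para and ends at `CN1[C@H]2C[C@H](C=C2Cl)[C@@H]1c1ccccc1Cl`. On every path the reacting atoms form a ring of six atoms at the transition state.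

That leaves three open questions. Does meta or para matter for the barrier? Does exo or endo? And how evenly do the two new bonds grow at the transition state?

One definition comes in here: by bond order is meant the Wiberg bond order in the IAO basis, at B3LYP-D3(BJ)/def2-SVP. Follow the exo meta path to its saddle point, where the optimised structure has C5-C8 at 2.19 Å and C7-N2 at 2.00 Å at the transition state of the exo meta path; there on average the two forming bonds stand at 45% of their change in bond order. The exo para path comes to C7-C8 at 2.24 Å and C5-N2 at 1.99 Å at the transition state of the exo para path; on average the two forming bonds stand at 44% of their change in bond order. The endo para path shows C7-C8 at 2.29 Å and C5-N2 at 1.94 Å at the transition state of the endo para path; on average the two forming bonds stand at 45% of their change in bond order. The endo meta path, in the calculation, has C5-C8 at 2.36 Å and C7-N2 at 1.89 Å at the transition state of the endo meta path; on average the two forming bonds stand at 45% of their change in bond order.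

Now for the heights of these paths: unless the sentence names something else, read every energy as electronic energy at ωB97M-V/def2-TZVP on geometries from B3LYP-D3(BJ)/def2-SVP in the gas phase and every barrier as measured from the separated molecules. In rising order of the barrier in electronic energy above the separated molecules at ωB97M-V/def2-TZVP//B3LYP-D3(BJ)/def2-SVP in the gas phase: the exo meta path, 20.3 kcal/mol, and the exo para path, 21.1 kcal/mol, about the same; the endo meta path, 22.3 kcal/mol; the endo para path, 23.7 kcal/mol.

Take the two exo paths side by side: the barrier in electronic energy above the separated molecules at ωB97M-V/def2-TZVP//B3LYP-D3(BJ)/def2-SVP in the gas phase of the exo meta path and that of the exo para path lie 0.8 kcal/mol apart, which counts as about the same. The exo meta path and the exo para path lie too close to name a winner. Meta against meta, the barrier in electronic energy above the separated molecules at ωB97M-V/def2-TZVP//B3LYP-D3(BJ)/def2-SVP in the gas phase of the exo meta path lies 2.0 kcal/mol below that of the endo meta path. Across both choices, the barrier in electronic energy above the separated molecules at ωB97M-V/def2-TZVP//B3LYP-D3(BJ)/def2-SVP in the gas phase of the exo meta path lies 3.4 kcal/mol below that of the endo para path.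

How evenly are the two new bonds made at each saddle point? In rising order of the synchronicity at the transition state: the endo meta path, 0.77; the endo para path, 0.83; the exo para path, 0.89, and the exo meta path, 0.93, about the same. Which of the two new bonds has come further on the endo meta path? At the transition state of the endo meta path, C5-C8 is less advanced than C7-N2. And where along the path does each saddle point stand? The transition state is central in all four paths.

Now the products. In rising order of the reaction energy in electronic energy between the separate, relaxed molecules of the two sides at ωB97M-V/def2-TZVP//B3LYP-D3(BJ)/def2-SVP in the gas phase: the exo para path, -20.1 kcal/mol, and the exo meta path, -19.7 kcal/mol, about the same; the endo meta path, -18.0 kcal/mol, and the endo para path, -17.8 kcal/mol, about the same.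

Does the reaction energy go along with the barrier here?

Among the four paths, in every pair that differs in both, the lower barrier in electronic energy above the separated molecules at ωB97M-V/def2-TZVP//B3LYP-D3(BJ)/def2-SVP in the gas phase goes with the lower reaction energy between the separate, relaxed molecules of the two sides; in one further pair the barrier differs though the reaction energy does not.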